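`CC(=O)c1ccc(/[N:3]=[CH:2]/[CH:5]=[N+:4]=[N-:1])cc1`

The aryl ring on N3 carries an acetyl group in its para position. N3 is drawn with a double bond to C2, which bears one hydrogen and is joined to C5. C5 also bears one hydrogen and holds the diazo unit, with N4 in the middle and N1 at its terminus. The step as drawn is `CC(=O)c1ccc(/[N:3]=[CH:2]/[CH:5]=[N+:4]=[N-:1])cc1>>CC(=O)c1ccc(-[n:3]2[cH:2][cH:5][n:4][n:1]2)cc1`. The step drawn here, read from left to right, is a ring closure of an alpha-diazoimine to a 1,2,3-triazole. The bond drawn as forming is N3-N1. The product holds a five-membered ring of three nitrogens and two carbons, with the aryl group on one of the nitrogens.

From these structures, the forecaster reasoned that the imine lone pair and the diazo unit formed an electron system allowed to close. The forecaster thought that the chain would have to rotate about C2-C5 to bring N3 toward N1. That rotation should cost only a little. The para acetyl group should weaken the donor ability of the N3 lone pair and should raise the barrier slightly. The forecaster judged that the negatively charged N1 would be a good partner for N3. For the overall change, the forecaster reasoned that a high-energy diazo compound would become a stabilised triazole ring, so the reaction energy should be strongly negative.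

Unless something else is named, an energy here is an electronic energy at ωB97M-V/def2-TZVP on geometries from B3LYP-D3(BJ)/def2-SVP in the gas phase, and a barrier is counted from the minimum at the reactant end of the path. The calculation finds a barrier of 9.8 kcal/mol in electronic energy above the minimum at the reactant end of the path at ωB97M-V/def2-TZVP//B3LYP-D3(BJ)/def2-SVP in the gas phase. The blind forecast of 17.0 kcal/mol for the barrier in electronic energy above the minimum at the reactant end of the path at ωB97M-V/def2-TZVP//B3LYP-D3(BJ)/def2-SVP in the gas phase came out 7.2 kcal/mol too high.

That figure is the starting point for a sequence of energy kinds, all at the same saddle point. The first correction yields a barrier of 9.7 kcal/mol in electronic energy with zero-point energy above the minimum at the reactant end of the path at ωB97M-V/def2-TZVP//B3LYP-D3(BJ)/def2-SVP in the gas phase. The enthalpy of activation is the difference in enthalpy between the saddle point and the reactant minimum, the heat taken up in reaching the saddle point at constant pressure. For enthalpy the figure is a barrier of 9.0 kcal/mol in enthalpy above the minimum at the reactant end of the path at ωB97M-V/def2-TZVP//B3LYP-D3(BJ)/def2-SVP in the gas phase. Free energy brings a barrier of 10.5 kcal/mol in free energy (harmonic, 1 atm) above the minimum at the reactant end of the path at ωB97M-V/def2-TZVP//B3LYP-D3(BJ)/def2-SVP in the gas phase. The other standard state gives a barrier of 10.5 kcal/mol in free energy (harmonic, 1 M) above the minimum at the reactant end of the path at ωB97M-V/def2-TZVP//B3LYP-D3(BJ)/def2-SVP in the gas phase. A separate treatment of the low modes brings a barrier of 10.3 kcal/mol in free energy (low modes after Grimme, 1 atm) above the minimum at the reactant end of the path at ωB97M-V/def2-TZVP//B3LYP-D3(BJ)/def2-SVP in the gas phase. With the standard state changed once again, the entry is a barrier of 10.3 kcal/mol in free energy (low modes after Grimme, 1 M) above the minimum at the reactant end of the path at ωB97M-V/def2-TZVP//B3LYP-D3(BJ)/def2-SVP in the gas phase.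

The geometries can also be rescored by other methods. With the saddle point and the minima on both sides kept as optimised at B3LYP-D3(BJ)/def2-SVP, the barrier in electronic energy above the minimum at the reactant end of the path in the gas phase comes to 7.5 kcal/mol at B3LYP-D3(BJ)/def2-SVP, 11.4 kcal/mol at M06-2X/6-311+G(d,p), 12.1 kcal/mol at M06-2X/def2-TZVP and 9.8 kcal/mol at ωB97M-V/def2-TZVP. Two of these entries can be compared directly with the method that produced the geometries. Set against B3LYP-D3(BJ)/def2-SVP, M06-2X/6-311+G(d,p)//B3LYP-D3(BJ)/def2-SVP raises the barrier, counted from the minimum at the reactant end of the path, by 3.9 kcal/mol, both in electronic energy in the gas phase. Set against B3LYP-D3(BJ)/def2-SVP, M06-2X/def2-TZVP//B3LYP-D3(BJ)/def2-SVP raises the barrier, counted from the minimum at the reactant end of the path, by 4.6 kcal/mol, both in electronic energy in the gas phase.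

Solvent comes last, in two media with two models each. Going from the gas phase to a conductor-like polarizable continuum model of acetonitrile at B3LYP-D3(BJ)/def2-SVP, in electronic energy, moves the barrier, counted from the minimum at the reactant end of the path, by 1.0 kcal/mol, which counts as about the same. Going from the gas phase to the SMD (solvation model based on density) continuum model of acetonitrile at B3LYP-D3(BJ)/def2-SVP, in electronic energy, moves the barrier, counted from the minimum at the reactant end of the path, by 0.3 kcal/mol, which counts as about the same. Going from the gas phase to a conductor-like polarizable continuum model of toluene at B3LYP-D3(BJ)/def2-SVP, in electronic energy, moves the barrier, counted from the minimum at the reactant end of the path, by 0.6 kcal/mol, which counts as about the same. Going from the gas phase to the SMD (solvation model based on density) continuum model of toluene at B3LYP-D3(BJ)/def2-SVP, in electronic energy, moves the barrier, counted from the minimum at the reactant end of the path, by 0.3 kcal/mol, which counts as about the same.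

The path ends at the triazole. The closure has a reaction energy in electronic energy between the minima at the two ends of the path at ωB97M-V/def2-TZVP//B3LYP-D3(BJ)/def2-SVP in the gas phase that comes to -22.1 kcal/mol. It also has a reaction energy in electronic energy between the minima at the two ends of the path at B3LYP-D3(BJ)/def2-SVP in the gas phase that comes to -17.2 kcal/mol. The blind forecast of -45.0 kcal/mol for the reaction energy in electronic energy between the minima at the two ends of the path at ωB97M-V/def2-TZVP//B3LYP-D3(BJ)/def2-SVP in the gas phase came out 22.9 kcal/mol too low.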